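Here is the step, `Fc1c(F)c(F)c([N:3]=[N+:4]=[N-:9])c(F)c1F.C[C:6](C)=[CH:5]CC#N>>C[C:6]1(C)[N:9]=[N:4][N:3](c2c(F)c(F)c(F)c(F)c2F)[C@H:5]1CC#N`: how high is its barrier, and what does its transition state look like?

The forecaster reasoned that the pentafluorophenyl group would pull electrons from the azide and help the step. Before we follow that thought any further, let us name what we are looking at. As drawn, from left to right, this step is a 1,3-dipolar cycloaddition of an azide to an alkene. Partner A is `[N-:9]=[N+:4]=[N:3]c1c(F)c(F)c(F)c(F)c1F`, which bears N3, N4 and N9, and partner B is `C[C:6](C)=[CH:5]CC#N`, which bears C5 and C6.

Start with what anyone can read off the drawing. N3 carries the aryl ring and must bond to C5, the alkene carbon that bears the side chain with the cyano group. N9 is the terminal nitrogen and must bond to C6, the alkene carbon with two methyl groups. The product carries a five-membered ring. As drawn, N3-N4 and C5-C6 each drop to a single bond.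

Now back to the forecast, which had only these structures to go on. The forecaster argued that the azide would have to bend and give up some delocalization. It judged that the methyl substitution at C6 would raise the cost somewhat. The forecaster inferred one figure for the barrier from these considerations.

The same reasoning went on to the geometry. The forecaster thought that C5 would act as the nucleophilic carbon of the alkene. It expected N3-C5 to be the shorter of the two forming bonds at the saddle point. It expected N9-C6 to stay longer at the doubly methylated carbon. The forecaster reasoned that an energy-releasing step would have an early transition state. It reasoned that both forming bonds would still be far from their final lengths there.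

Now let us turn to the calculation. For the energies, what follows is electronic energy at PBE0-D3(BJ)/def2-TZVP on geometries from B3LYP-D3(BJ)/def2-SVP in the gas phase, with each barrier counted from the separated molecules, wherever nothing else is named. Across the whole step the calculation arrives at a reaction energy that comes to -30.6 kcal/mol in electronic energy between the separate, relaxed molecules of the two sides at PBE0-D3(BJ)/def2-TZVP//B3LYP-D3(BJ)/def2-SVP in the gas phase.

How high is the climb to the saddle point? With the saddle point and the minima on both sides kept as optimised at B3LYP-D3(BJ)/def2-SVP, the barrier in electronic energy above the separated molecules in the gas phase comes to 10.3 kcal/mol at B3LYP-D3(BJ)/def2-SVP, 9.1 kcal/mol at B3LYP-D3(BJ)/6-31G(d), 20.2 kcal/mol at M06-2X/def2-TZVP, 15.0 kcal/mol at ωB97X-D/def2-SVP and 15.5 kcal/mol at PBE0-D3(BJ)/def2-TZVP. The blind forecast of 18.0 kcal/mol for the barrier in electronic energy above the separated molecules at PBE0-D3(BJ)/def2-TZVP//B3LYP-D3(BJ)/def2-SVP in the gas phase was 2.5 kcal/mol too high.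

Next, take the new bonds one at a time. The path closes with N3-C5 measuring 1.46 Å at the product end of the path, and its saddle point has N3-C5 measuring 2.18 Å at the transition state. The forecast of 2.15 Å for N3-C5 was 0.03 Å too short, which counts as a hit. For the second new bond, the path closes with N9-C6 measuring 1.49 Å at the product end of the path, and the saddle point has N9-C6 measuring 2.09 Å at the transition state. The forecast of 2.35 Å for N9-C6 was 0.26 Å too long. The guess that N3-C5 would be the shorter of the two forming bonds did not hold: N9-C6 is the shorter at the saddle point.

Reaching that geometry costs each partner some energy. The electronic distortion energy of partner A at B3LYP-D3(BJ)/def2-SVP in the gas phase, 23.3 kcal/mol, is larger than that of partner B, 10.2 kcal/mol. Set against that cost comes an electronic interaction energy of -23.3 kcal/mol between the two distorted partners at the transition state at B3LYP-D3(BJ)/def2-SVP in the gas phase.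

For what comes next, charges are IAO charges and bond orders are Wiberg bond orders in the IAO basis, at B3LYP-D3(BJ)/def2-SVP. Charge crosses between the two molecules on the way to the saddle point. Partner A has taken up 0.12 e of charge at the transition state, and partner B has given up 0.12 e of charge at the transition state.

Now look at the bonds themselves. The bond order of N9-C6 at the transition state, 0.37, is larger than that of N3-C5, 0.31. The bonds of the two starting molecules show an N3-N4 bond order of 1.35 at the transition state, a C5-C6 bond order of 1.46 and an N9-N4 bond order of 2.09.

That leaves the question of how far along the path the saddle point stands. N3-C5 has made 32% of its change in bond order, and N9-C6 has made 39% of its change in bond order. The two forming bonds have made 35% of their change in bond order on average. The blind forecast that the transition state would be early holds: the transition state is early.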